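How do these two molecules become a single five-membered ring, and what does the path look like on the way?

Start with the ring of five atoms in which the bonds change, and read it off the reaction as drawn: `[CH:3]#[N+:7][NH-:1].CC(=O)c1ccc([C:8]#[CH:5])cc1>>CC(=O)c1ccc(-[c:8]2[nH:1][n:7][cH:3][cH:5]2)cc1`. As drawn, from left to right, this step is a 1,3-dipolar cycloaddition of a nitrile imine to an alkyne.

Three of the ring atoms come from `[CH:3]#[N+:7][NH-:1]`: C3, which carries a hydrogen, then N7, which bears the formal positive charge, then N1, which bears the formal negative charge and a hydrogen. The other two come from `[CH:5]#[C:8]c1ccc(C(C)=O)cc1`: C5, the end of the triple bond with its hydrogen, and C8, which carries the benzene ring with the acetyl group.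

Walk round the ring and you pass C3, N7, N1, C8 and C5, and then you are back at C3. Two bonds form. C3-C5 is a new bond between two carbons, one from each partner. N1-C8 is the new bond that closes the ring on the other side. In the reactants C3-N7 and C5-C8 are drawn as triple bonds, and in the product both stand inside the ring. In the product, then, N1 with its hydrogen stands next to C8 and its benzene ring.

Now we follow these atoms along the path, and two conventions come with the numbers. Unless something else is named, barriers are counted from the complex of the two partners and given in electronic energy, in the gas phase, at B3LYP-D3(BJ)/def2-SVP. The charges are IAO charges and the bond orders are of Wiberg's kind, in the IAO basis.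

Look at the pairs C3 with C5 and N1 with C8. 1% into the stretch of the path in which the bonds change, the electronic energy at B3LYP-D3(BJ)/def2-SVP in the gas phase stands at 7.9 kcal/mol above the complex of the two partners; C3-C5 is 2.56 Å long (bond order 0.09), N1-C8 is 2.69 Å long (0.06).

How high is the barrier? The calculation gives a barrier of 10.7 kcal/mol above the complex of the two partners, in electronic energy at B3LYP-D3(BJ)/def2-SVP in the gas phase. Beside it stands a barrier of 12.1 kcal/mol above the complex of the two partners, in electronic energy at ωB97M-V/def2-TZVP//B3LYP-D3(BJ)/def2-SVP in the gas phase.

Where does the transition state lie? The transition state comes at 19% of the stretch of the path in which the bonds change.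

How far have the forming bonds come there? Early or late is judged here by the bond orders: on average the two forming bonds have come 15% of their way at the transition state (early under 40%, late over 60%), which makes it early; the place on the way, in per cent of the stretch, is a second measure.

Do C3-C5 and N1-C8 change together, or one after the other? Along the path C3-C5 changes before N1-C8. In numbers, C3-C5 reaches half of its change at 41% of the stretch of the path in which the bonds change, and N1-C8 reaches half of its change at 60% of that stretch. The path has a single stage.

Now look again at C3 and C5, and at N1 and C8. 97% into the stretch of the path in which the bonds change, the electronic energy at B3LYP-D3(BJ)/def2-SVP in the gas phase stands at 88.4 kcal/mol below the complex of the two partners; C3-C5 is 1.44 Å long (bond order 1.27), N1-C8 is 1.50 Å long (1.13). The path goes on beyond the point at 97% of that stretch: the energy there is still 16.4 kcal/mol above the minimum at the product end of the path. The step has a reaction energy that comes to -104.8 kcal/mol between the minima at the two ends of the path, in electronic energy at B3LYP-D3(BJ)/def2-SVP in the gas phase.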